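Which bonds have to be made and broken in `[CH:5]#[N+:8][NH-:3].COC[C:2]#[CH:1]>>COC[c:2]1[cH:5][n:8][nH:3][cH:1]1`, and how high is the barrier of this step?

Two bonds have to be made, C5-C2 and N3-C1, each joining one molecule to the other, and no bond is drawn as broken outright. The step drawn here, read from left to right, is a 1,3-dipolar cycloaddition of a nitrile imine to an alkyne. Take the molecules one at a time. One of them, `[CH:5]#[N+:8][NH-:3]`, is a chain of three heavy atoms: C5, N8 and N3. C5 bears one hydrogen and is joined to N8 by a triple bond as drawn. N8 bears no hydrogen and carries the formal positive charge. N3 bears one hydrogen, carries the formal negative charge and is joined to N8 by a single bond as drawn. The two ends of this chain, C5 and N3, are the atoms that take on new partners. The other molecule, `[CH:1]#[C:2]COC`, has a triple bond between C1 and C2. C1 is the terminal carbon and bears one hydrogen. C2 bears a methylene group, and that methylene carbon carries a methoxy group; neither the methylene carbon nor the oxygen is among the reacting atoms. As drawn, C5 pairs with C2, the carbon with the side chain, and N3 pairs with C1, the carbon with the hydrogen. The triple bonds C5-N8 and C2-C1 each end up as bonds of a ring. The product, `COC[c:2]1[cH:5][n:8][nH:3][cH:1]1`, has a new five-membered ring of three carbons and two neighbouring nitrogens and no formal charges, with a hydrogen still on each of C5, C1 and N3 and the side chain on C2.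

Gas phase, electronic energies, barriers from the separated molecules; the geometries come from B3LYP-D3(BJ)/def2-SVP. 9.7 kcal/mol at M06-2X/def2-TZVP, 8.4 kcal/mol at ωB97M-V/def2-TZVP: this step's barrier moves by -1.3 kcal/mol between the two. The class's own record, 103 steps computed alike: a median move of -1.5 kcal/mol, eight of ten from -2.1 kcal/mol to -1.1 kcal/mol: this step lies inside that span. In eight of ten or more of these steps the class's median, added to the barrier at M06-2X/def2-TZVP, gave the barrier at ωB97M-V/def2-TZVP to within 0.6 kcal/mol: on a next step of the class computed alike allow for that much. This step's own sum, 8.2 kcal/mol, misses its barrier at ωB97M-V/def2-TZVP by 0.2 kcal/mol: within the allowance; taken as it is, the barrier at M06-2X/def2-TZVP misses that at ωB97M-V/def2-TZVP by 1.3 kcal/mol; this step is itself among the 103 steps counted.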